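One bond has to be made and one broken in `CO[CH2:1][C:2][N:4](C)C>>CO/[CH:1]=[CH:2]\[N:4](C)C`: H1-C2 forms and H1-C1 breaks. The step drawn here, read from left to right, is a 1,2-shift of hydrogen in a singlet carbene. In the reactant `CO[CH2:1][C:2][N:4](C)C`, the carbene centre C2 is bonded to C1 and to N4, the nitrogen of the dimethylamino group. C1 carries the methoxy oxygen and two hydrogens, H1 among them. H1 travels from C1 to its neighbour C2, and no other atom changes its partners: the oxygen stays on C1 and N4 stays on C2. In the product `CO/[CH:1]=[CH:2]\[N:4](C)C`, C1 and C2 each carry one hydrogen. C1-C2 rises to a double bond.

The saddle point between these two minima can be quoted as several different numbers, all of them correct. How high does it stand above the reactant? How does that number move when the level of theory is exchanged while the geometries stay as they are? What does a continuum solvent do to it? And where does the step end, relative to its start?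

To fix the terms, energies are given in electronic energy at ωB97M-V/def2-TZVP//B3LYP-D3(BJ)/def2-SVP in the gas phase and a barrier is counted from the reactant at its lowest located minimum, unless something else is named. For the height of the saddle point, the calculation gives a barrier of 25.0 kcal/mol at ωB97M-V/def2-TZVP//B3LYP-D3(BJ)/def2-SVP in the gas phase, in electronic energy, above the reactant at its lowest located minimum. That value is one entry in a row, because the geometries can be held while the energy is evaluated on them by other methods. Keeping the structures of the saddle point and of the minima on both sides as B3LYP-D3(BJ)/def2-SVP gave them, the barrier in electronic energy above the reactant at its lowest located minimum in the gas phase is 23.0 kcal/mol at B3LYP-D3(BJ)/def2-SVP, 24.8 kcal/mol at B3LYP-D3(BJ)/def2-TZVP, 26.0 kcal/mol at M06-2X/6-31G(d), 24.7 kcal/mol at M06-2X/def2-TZVP and 25.0 kcal/mol at ωB97M-V/def2-TZVP.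

Each entry can also be read against the level that supplied the geometries. For the first comparison, from B3LYP-D3(BJ)/def2-SVP to B3LYP-D3(BJ)/def2-TZVP//B3LYP-D3(BJ)/def2-SVP the barrier, counted from the reactant at its lowest located minimum, rises by 1.8 kcal/mol; both barriers are in electronic energy in the gas phase. For the second, from B3LYP-D3(BJ)/def2-SVP to M06-2X/6-31G(d)//B3LYP-D3(BJ)/def2-SVP the barrier, counted from the reactant at its lowest located minimum, rises by 3.0 kcal/mol; both barriers are in electronic energy in the gas phase. For the third, from B3LYP-D3(BJ)/def2-SVP to M06-2X/def2-TZVP//B3LYP-D3(BJ)/def2-SVP the barrier, counted from the reactant at its lowest located minimum, rises by 1.7 kcal/mol; both barriers are in electronic energy in the gas phase.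

The last variation leaves the geometries in place and replaces the medium, with two solvents and two continuum models for each. For the first solvent, at B3LYP-D3(BJ)/def2-SVP, in electronic energy, a conductor-like polarizable continuum model of acetonitrile in place of the gas phase moves the barrier, counted from the reactant at its lowest located minimum, by 0.8 kcal/mol: the two values count as about the same. The second model of that solvent comes next: at B3LYP-D3(BJ)/def2-SVP, in electronic energy, the SMD (solvation model based on density) continuum model of acetonitrile in place of the gas phase moves the barrier, counted from the reactant at its lowest located minimum, by 0.8 kcal/mol: the two values count as about the same. Turning to the other solvent, at B3LYP-D3(BJ)/def2-SVP, in electronic energy, a conductor-like polarizable continuum model of toluene in place of the gas phase moves the barrier, counted from the reactant at its lowest located minimum, by 0.5 kcal/mol: the two values count as about the same. Its second model completes the set: at B3LYP-D3(BJ)/def2-SVP, in electronic energy, the SMD (solvation model based on density) continuum model of toluene in place of the gas phase moves the barrier, counted from the reactant at its lowest located minimum, by 0.3 kcal/mol: the two values count as about the same.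

What remains is the far end of the path, the product set against the reactant. The step has a reaction energy of -32.5 kcal/mol at B3LYP-D3(BJ)/def2-SVP in the gas phase, in electronic energy, between the minima at the two ends of the path. The step has a reaction energy of -29.2 kcal/mol at ωB97M-V/def2-TZVP//B3LYP-D3(BJ)/def2-SVP in the gas phase, in electronic energy, between the minima at the two ends of the path.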